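We have one molecule on the board and two ways out of it. The starting structure is `C[C@@:9]1(Oc2ccccc2)[CH:6]=[CH:3][C:2]1=O`, a ring of four atoms with a carbonyl oxygen on C2 and with a methyl group and a phenoxy group on C9. We trace the ring with the marker: C2, C3, C6, C9, and back to C2. C3 and C6 each carry one hydrogen and share the double bond of the ring.

Let us draw the step as a whole: `C[C@@:9]1(Oc2ccccc2)[CH:6]=[CH:3][C:2]1=O>>C/[C:9](Oc1ccccc1)=[CH:6]/[CH:3]=[C:2]=O`. Reading it across, C2-C9 breaks and the ring opens. C2-C3 rises to a double bond, C6-C9 rises to a double bond, and C3-C6 drops to a single bond. With C2-C9 broken, C9 keeps its methyl and phenoxy groups and C2 keeps its oxygen.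

Both paths do all of this, and the bonds that change carry the same labels on each. What differs is the arrangement around the new double bond at C6-C9, where C9 holds its two groups and C6 holds its hydrogen and the C3 end of the chain. One path ends in the Z-alkene, `C/C(=C/C=C=O)Oc1ccccc1`, and the other ends in the E-alkene, `C/C(=C\C=C=O)Oc1ccccc1`.

That leaves us three questions. How far has C2-C9 stretched at the transition state of each path? How high does each barrier come out from the common zero? And when we stand the two transition states side by side, what do they share and where do they part?

We take the Z-alkene path now, and for our bookkeeping on the changing bonds, by bond order is meant the Wiberg bond order in the IAO basis, at B3LYP-D3(BJ)/def2-SVP. The optimised saddle point on this path has C2-C9 measuring 2.11 Å at the Z-alkene transition state. Turning to the E-alkene path, the calculation finds C2-C9 measuring 2.11 Å at the E-alkene transition state.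

Now for the heights, with both paths starting from one reactant. Unless something else is named, an energy here is an electronic energy at ωB97M-V/def2-TZVP on geometries from B3LYP-D3(BJ)/def2-SVP in the gas phase and a barrier is counted from the reactant at its lowest located minimum. Setting the two paths side by side, from the E-alkene path to the Z-alkene path the barrier in electronic energy above the reactant at its lowest located minimum at ωB97M-V/def2-TZVP//B3LYP-D3(BJ)/def2-SVP in the gas phase goes up by 10.2 kcal/mol, from 27.0 kcal/mol to 37.2 kcal/mol. The E-alkene path is favoured over the Z-alkene path, of the paths computed.

The two end points come next, and for these, the reaction energy in electronic energy between the reactant and the product, each at its lowest located minimum at ωB97M-V/def2-TZVP//B3LYP-D3(BJ)/def2-SVP in the gas phase on the E-alkene path, -4.0 kcal/mol, is higher than that on the Z-alkene path, -7.2 kcal/mol.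

Back at the saddle points, we take one question at a time. Does the breaking bond differ in length between the two? C2-C9 at the E-alkene transition state, 2.11 Å, and that bond at the Z-alkene transition state, 2.11 Å, are about the same. And where along its path does each transition state stand? The transition state is central in both paths.

Last, we look at the energies of the geometry calculation itself, where the barrier in electronic energy above the reactant at its lowest located minimum at B3LYP-D3(BJ)/def2-SVP in the gas phase on the Z-alkene path, 33.4 kcal/mol, is higher than that on the E-alkene path, 23.4 kcal/mol.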